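A: Start with the ring atoms in `CC(=O)OC[C@:8]1(C(F)(F)F)[CH2:7][C:9](=O)[O:5]1>>CC(=O)OC[C:8](C(F)(F)F)=[O:5].O=[C:9]=[CH2:7]`. C8 carries a trifluoromethyl group and an acetoxymethyl group, and it is bonded to C7 and to O5. C7 is a bare methylene. C9 is bonded to C7 and to O5, and it bears the carbonyl oxygen.

B: So the reactant is a lactone. How many atoms are in its ring?

A: Four atoms make up the ring, with the ester linkage inside it.

B: Which bonds have to change to reach the right-hand side?

A: C7-C8 breaks and O5-C9 breaks. C7-C9 rises to a double bond, and C8-O5 rises to a double bond. The two fragments on the right are a ketene, made of C9 and C7, and a ketone, made of C8 and O5. The carbonyl oxygen on C9 stays on C9 and becomes the ketene oxygen. The trifluoromethyl group and the acetoxymethyl group both stay on C8, and no bond inside them is on the list of changes.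

A: As drawn, from left to right, this step is a [2+2] cycloreversion of a beta-lactone to a ketene and a carbonyl compound.

B: Before any number, what would one expect from these structures?

A: The forecaster reasoned that the electron flow would be polar. It argued that the carbon-carbon linkage would be the looser one. So C7-C8 should stretch and break ahead of O5-C9.

B: And the place of the transition state?

A: The forecaster reasoned that the ketene and the ketone would be less stable together than the lactone. It concluded that the transition state should be late and should look like the separated fragments.

B: One stage or several?

A: The forecaster pictured the two cleavages overlapping on a single rising slope, and it concluded that there should be one stage through one transition state.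

B: And the height?

A: The forecaster argued that opening the ring should offset part of the cost. It thought the two products should weigh against that, and it guessed a value for the barrier from those two terms.

B: Now the path itself. What is there to look at in the molecule?

A: The two ring bonds that break, with the energy beside them. What follows is electronic energy at B3LYP-D3(BJ)/def2-SVP in the gas phase wherever nothing else is named, with each barrier counted from the minimum at the reactant end of the path. Bond orders are Wiberg bond orders in the IAO basis. Take the opening point of the stretch.

A: 1% into the stretch of the path in which the bonds change, the electronic energy at B3LYP-D3(BJ)/def2-SVP in the gas phase stands at 17.7 kcal/mol above the minimum at the reactant end of the path; C7-C8 is 1.55 Å long (bond order 0.95), O5-C9 is 1.44 Å long (0.92).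

B: Where along that stretch is the transition state?

A: The transition state comes at 56% of the stretch of the path in which the bonds change. The blind forecast that the transition state would be late holds: judged by how far the bond changes have come, the transition state is late.

B: How high is it?

A: The calculation gives a barrier in electronic energy above the minimum at the reactant end of the path at B3LYP-D3(BJ)/def2-SVP in the gas phase that comes to 54.5 kcal/mol. Beside it stands a barrier in electronic energy above the minimum at the reactant end of the path at ωB97M-V/def2-TZVP//B3LYP-D3(BJ)/def2-SVP in the gas phase that comes to 54.2 kcal/mol. The blind forecast of 48.0 kcal/mol for the barrier in electronic energy above the minimum at the reactant end of the path at B3LYP-D3(BJ)/def2-SVP in the gas phase was 6.5 kcal/mol too low.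

B: Do the two ring bonds go together, or one after the other?

A: Compare the point at which each of them is midway through its change. O5-C9 is half changed at 34% of the stretch of the path in which the bonds change, and C7-C8 is half changed at 59% of that stretch. At the transition state, C7-C8 is less advanced than O5-C9. As for the sequence, the blind forecast that C7-C8 would change before O5-C9 along the path does not hold: along the path C7-C8 lags behind O5-C9.

B: How many stages does the path pass through?

A: The forecast that the path would run in one stage holds: the path has a single stage.

B: What remains to look at past the transition state?

A: The same two ring bonds, at the close of the stretch. 100% into the stretch of the path in which the bonds change, the electronic energy at B3LYP-D3(BJ)/def2-SVP in the gas phase stands at 36.8 kcal/mol above the minimum at the reactant end of the path; C7-C8 is 2.49 Å long (bond order 0.09), O5-C9 is 2.73 Å long (0.02). The point at 100% of that stretch is not the path's end: its energy stands 7.3 kcal/mol above the minimum at the product end of the path. The step has a reaction energy of 29.5 kcal/mol in electronic energy between the minima at the two ends of the path at B3LYP-D3(BJ)/def2-SVP in the gas phase.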